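Seeing `c1ccc([C:6]#[N+:2][S-:4])cc1.CC(=O)OC[C:5]#[C:8]C>>CC(=O)OC[c:5]1[s:4][n:2][c:6](-c2ccccc2)[c:8]1C`, the forecaster thought that the soft, polarisable S4 should reach its partner from a distance. As drawn, from left to right, this step is a 1,3-dipolar cycloaddition of a nitrile sulfide to an alkyne. Partner A is `[S-:4][N+:2]#[C:6]c1ccccc1`, which bears N2, S4 and C6, and partner B is `C[C:8]#[C:5]COC(C)=O`, which bears C5 and C8. In partner A, C6 carries the phenyl group and is triple-bonded to N2, which bears the formal positive charge, and N2 is bonded to the terminal S4, which bears the formal negative charge. In partner B, a triple bond joins C5, which carries the acetoxymethyl group, to C8, which carries the methyl group. The new bonds are C6-C8 and S4-C5. The ring of the product holds five atoms.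

The forecaster reasoned that sulfur-carbon bonds form over longer distances than carbon-carbon bonds. S4-C5 should therefore stand clearly longer than C6-C8 at the transition state, even with the ring closing in one step. The forecaster reasoned that the step should be strongly exergonic and that the transition state should therefore lie on the reactant side, early on the path. The forecaster judged partner A a reactive dipole, and it expected the internal, disubstituted triple bond of partner B to raise the barrier. Bringing two molecules together should also carry an entropic penalty that the forecaster added to the free-energy barrier.

The setting, unless another is named: free energy (harmonic, 1 M), ωB97M-V/def2-TZVP//B3LYP-D3(BJ)/def2-SVP, the gas phase, with a barrier measured from the separated molecules. Orbital energies open the calculation, which places the HOMO of partner A at -5.7 eV at B3LYP-D3(BJ)/def2-SVP and the LUMO of partner A at -1.9 eV at B3LYP-D3(BJ)/def2-SVP. The second molecule has the HOMO of partner B at -7.1 eV at B3LYP-D3(BJ)/def2-SVP and the LUMO of partner B at 0.2 eV at B3LYP-D3(BJ)/def2-SVP. The gap from the HOMO of partner A to the LUMO of partner B at B3LYP-D3(BJ)/def2-SVP, 6.0 eV, is larger than the gap from the HOMO of partner B to the LUMO of partner A at B3LYP-D3(BJ)/def2-SVP, 5.1 eV.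

The cost of reaching the saddle point comes next. The electronic distortion energy of partner B at B3LYP-D3(BJ)/def2-SVP in the gas phase, 11.0 kcal/mol, is smaller than that of partner A, 14.9 kcal/mol. Against that distortion stands an electronic interaction energy of -17.2 kcal/mol between the two distorted partners at the transition state at B3LYP-D3(BJ)/def2-SVP in the gas phase. The electronic profile shows a barrier that comes to 8.6 kcal/mol above the separated molecules, in electronic energy at B3LYP-D3(BJ)/def2-SVP in the gas phase. For the free energy, the calculation has a barrier that comes to 23.5 kcal/mol above the separated molecules, in free energy (harmonic, 1 M) at ωB97M-V/def2-TZVP//B3LYP-D3(BJ)/def2-SVP in the gas phase. The blind forecast of 24.0 kcal/mol for the barrier in free energy (harmonic, 1 M) above the separated molecules at ωB97M-V/def2-TZVP//B3LYP-D3(BJ)/def2-SVP in the gas phase turned out 0.5 kcal/mol too high, which counts as a hit. Beyond the saddle point, the overall step comes out at a reaction energy of -66.4 kcal/mol between the separate, relaxed molecules of the two sides, in free energy (harmonic, 1 M) at ωB97M-V/def2-TZVP//B3LYP-D3(BJ)/def2-SVP in the gas phase.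

The geometry of the saddle point is the next question. Along the path the bonds change in one stage. At the carbon-carbon contact, the optimised structure has a C6-C8 distance of 2.31 Å at the transition state. The forecast of 2.27 Å for C6-C8 turned out 0.04 Å too short, which counts as a hit. The sulfur-carbon contact comes with an S4-C5 distance of 2.68 Å, and the forecast of 2.60 Å for S4-C5 turned out 0.08 Å too short, which counts as a hit. The finished ring has a C6-C8 distance of 1.45 Å at the product end of the path and an S4-C5 distance of 1.73 Å.

What remains is how far the electrons have moved. By bond order is meant the Wiberg bond order in the IAO basis, by charge the IAO charge, at B3LYP-D3(BJ)/def2-SVP. The two new bonds show a C6-C8 bond order of 0.23 at the transition state and an S4-C5 bond order of 0.23. The multiple bonds of the two partners stand at a C6-N2 bond order of 2.17 and a C8-C5 bond order of 2.52. Partner A has given up 0.05 e of charge at the transition state, and partner B has taken up 0.05 e of charge at the transition state. The sulfur atom carries -0.12 e on S4 at the reactant end of the path, and the saddle point has 0.03 e on S4 at the transition state. C6-C8 has covered 19% of the way to its product bond order, and S4-C5 has covered 20% of the way to its product bond order. S4-C5 and C6-C8 are about equally far along at the transition state, with a synchronicity of 0.99 at the transition state. On average the two forming bonds stand at 20% of their change in bond order at the transition state. The blind forecast that the transition state would be early holds: the saddle point is early.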